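From `C[C:7]#[N+:5][S-:2].COC[C:3](c1ncco1)=[O:8]>>COC[C@:3]1(c2ncco2)[S:2][N:5]=[C:7](C)[O:8]1`, two bonds have to be made, C7-O8 and S2-C3, and none has to be broken outright.

As drawn, from left to right, this step is a 1,3-dipolar cycloaddition of a nitrile sulfide to a carbonyl group.

On the left stands the nitrile sulfide `C[C:7]#[N+:5][S-:2]`. Its C7 carries a methyl group and is triple-bonded to N5, which bears a formal positive charge, while the sulfur end, S2, bears a formal negative charge. The partner is the ketone `COC[C:3](=[O:8])c1ncco1`, with O8 as the carbonyl oxygen. Its carbonyl carbon, C3, carries a methoxymethyl group and an oxazole ring, attached through the ring carbon that lies between the ring nitrogen and the ring oxygen.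

On the right stands one molecule, `COC[C@@:3]1(c2ncco2)[O:8][C:7](C)=[N:5][S:2]1`, with a new five-membered ring made of S2, N5, C7, O8 and C3. The new bond C7-O8 ties the methyl-bearing carbon to the former carbonyl oxygen, and the new bond S2-C3 ties the sulfur to the former carbonyl carbon. O8-C3 drops to a single bond. C7-N5, triple on the left, is a double bond on the right. The formal charges on N5 and S2 are gone in the product. C3 now holds S2, O8, the methoxymethyl group and the oxazole ring, four different groups, and the product is drawn with one configuration at that carbon.

The geometries, the harmonic frequencies and the energies all come from one level, B3LYP-D3(BJ)/def2-SVP in the gas phase; the class is one in which two molecules become one; both reaction energies are taken between the separate, relaxed molecules of the two sides, the reactant side's energy being taken off the product side's.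

The correction of this step is +3.3 kcal/mol: its reaction energy is -31.8 kcal/mol in electronic energy and -28.5 kcal/mol with zero-point energy.

Joining two molecules into one turns part of their free motion into vibrations; each vibration holds zero-point energy even at absolute zero, and the product side carries more of that energy.

Taking every class together, over 22,029 computed steps in which two molecules become one, none larger than 28 non-hydrogen atoms, +4.5 kcal/mol is the median correction, and from +3.4 kcal/mol to +5.6 kcal/mol lie four in five; without a class to go by, the estimate is the electronic reaction energy plus 4.5 kcal/mol, give or take 1.1 kcal/mol. That margin comes from the classes counted, most of them cycloadditions, and holds less often outside them.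

In this one class 63 steps are counted: median correction +3.7 kcal/mol, four fifths of them between +3.1 kcal/mol and +4.6 kcal/mol; this step lies inside that range.

The class's rule gives a further step's reaction energy with zero-point energy as its electronic reaction energy plus 3.7 kcal/mol, give or take 0.9 kcal/mol, that range's farthest reach from its median; neither margin says how accurate a reaction energy is at this level: each measures the spread of the correction.

On this step, by the count of molecules alone, -31.8 kcal/mol plus 4.5 kcal/mol gives -27.3 kcal/mol, 1.2 kcal/mol from the computed -28.5 kcal/mol: outside the count's margin of 1.1 kcal/mol.

The class's rule yields -31.8 kcal/mol plus 3.7 kcal/mol, that is -28.1 kcal/mol, and leaves 0.4 kcal/mol to the computed -28.5 kcal/mol: inside the class's margin of 0.9 kcal/mol; of the two the class's rule lands nearer. B3LYP-D3(BJ)/def2-SVP puts this step's electronic reaction energy too high: on the same geometries ωB97M-V/def2-TZVP gives -39.1 kcal/mol.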